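`CCC(=O)[C:3](=[CH2:9])[CH2:2][S@@:5](C)=[O:7]`

The bond to make is C9-O7 and the bond to break is C2-S5, and both can be read off the drawn reaction: `CCC(=O)[C:3](=[CH2:9])[CH2:2][S@@:5](C)=[O:7]>>CCC(=O)[C:3]([CH2:9][O:7][S:5]C)=[CH2:2]`. The step drawn here, read from left to right, is a [2,3]-sigmatropic rearrangement of an allylic sulfoxide or selenoxide (the Mislow-Evans type).

The reactant, `[CH2:9]=[C:3]([CH2:2][S@@:5](C)=[O:7])C(=O)CC`, is an allylic sulfoxide that also carries a ketone. Its allyl unit runs C2, C3, C9. C2 is a methylene group held between C3 and the sulfur S5. C3 is the middle carbon: it is double-bonded to the terminal methylene C9, and its remaining bond goes to the ketone carbonyl carbon, whose other side bears an ethyl group. S5 carries C2, a methyl group and the oxygen O7, and as drawn it is a stereocentre. The ketone, its ethyl group and the methyl group on S5 stay the same on both sides of the drawing.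

The thing to track is the oxygen. It starts on sulfur at one end of the allyl unit and has to reach carbon at the other end. C9-O7 forms, joining the oxygen to the former alkene terminus, and C2-S5 breaks. In the same step, C3-C2 rises to a double bond, C9-C3 drops to a single bond and S5-O7 drops to a single bond. At the saddle point the reacting atoms C2, C3, C9, O7 and S5 form a ring of five atoms.

The product, `[CH2:2]=[C:3]([CH2:9][O:7][S:5]C)C(=O)CC`, is a sulfenate ester. C9 now bears O7, C2 is a new terminal methylene on C3, and S5 has two neighbours, O7 and the methyl carbon, with the drawn stereocentre gone.

The geometries come from B3LYP-D3(BJ)/def2-SVP; the barriers, electronic energies in the gas phase, count from the reactant at its lowest located minimum. The barrier of this step: 15.2 kcal/mol at B3LYP-D3(BJ)/def2-SVP; 26.3 kcal/mol at ωB97M-V/def2-TZVP; the move, +11.1 kcal/mol. In its class, 114 steps computed alike, the same change comes to +12.1 kcal/mol in the median and to between +7.4 kcal/mol and +13.5 kcal/mol in eight of ten: this step lies inside that span. In eight of ten or more of these steps the class's median, added to the barrier at B3LYP-D3(BJ)/def2-SVP, gave the barrier at ωB97M-V/def2-TZVP to within 4.7 kcal/mol: on a next step of the class computed alike allow for that much. For this step the sum is 27.3 kcal/mol and the barrier at ωB97M-V/def2-TZVP 26.3 kcal/mol: 1.0 kcal/mol apart, within the allowance; without the median added the miss is 11.1 kcal/mol; this step is itself among the 114 steps counted.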